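Let us start from the drawing. The methyl member is `C[CH:8](C)/[N:7]=[C:2](/N)[OH:9]` and the hydroxy member is `C[CH:8](O)/[N:7]=[C:2](/N)[OH:9]`. In both, C8 bears H8 and a methyl group and is bonded to N7. N7 is doubly bonded to C2, and C2 bears an amino group and O9 with H9 on it. The one group that varies sits on C8 itself, an atom that gives up a bond in the step: a second methyl group in one member, a hydroxy group in the other.

What has to happen is the same in both drawings. C8-H8 breaks, O9-H9 breaks, and H9-H8 forms, which releases dihydrogen. C8-N7 rises to a double bond, C2-N7 drops to a single bond, and C2-O9 rises to a double bond. The reacting atoms form a ring of six atoms at the transition state.

Before any number, we note what somebody with only these drawings said. The forecaster pictured H8 leaving with hydride character and H9 with proton character. It reasoned that positive charge would then build on C8 and that an oxygen lone pair next to it should stabilise that charge better than an alkyl group could. The forecaster argued that the lone pair would also conjugate with the new double bond of the product, and that part of this help should already be felt at the saddle point. The forecaster expected the hydroxy member to have the lower barrier, by a moderate margin.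

For the energies we fix the convention: the level is ωB97M-V/def2-TZVP//B3LYP-D3(BJ)/def2-SVP in the gas phase and the energies are given in electronic energy, unless something else is named; a barrier is counted from the minimum at the reactant end of the path. On the ranking of the two members, the blind forecast that the hydroxy member would have the lower barrier holds: the barrier in electronic energy above the minimum at the reactant end of the path at ωB97M-V/def2-TZVP//B3LYP-D3(BJ)/def2-SVP in the gas phase for the hydroxy member, 37.2 kcal/mol, is lower than that for the methyl member, 45.6 kcal/mol. Going from one member to the other, the barrier in electronic energy above the minimum at the reactant end of the path at ωB97M-V/def2-TZVP//B3LYP-D3(BJ)/def2-SVP in the gas phase of the hydroxy member lies 8.4 kcal/mol below that of the methyl member. The blind forecast of 4.0 kcal/mol for the gap by which the hydroxy member would lie below the other, both barriers taken in electronic energy above the minimum at the reactant end of the path at ωB97M-V/def2-TZVP//B3LYP-D3(BJ)/def2-SVP in the gas phase, came out 4.4 kcal/mol too small.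

Now we walk through each transition state, and for that we need definitions: bond orders are Wiberg bond orders in the IAO basis and charges are IAO charges, at B3LYP-D3(BJ)/def2-SVP. We begin with how far the three bonds to hydrogen have come: the mean share of their change in bond order that the three forming and breaking bonds have made at the transition state of the hydroxy member, 56%, is smaller than that at the transition state of the methyl member, 62%. In the calculation the transition state of the methyl member is late, whereas the transition state of the hydroxy member is central. Next we turn to the substituted atom, where the charge on C8 at the transition state of the hydroxy member, 0.40 e, is more positive than that at the transition state of the methyl member, 0.25 e. For the remaining atoms of the ring, the two members are about the same in the charge on H8, the charge on O9, the charge on H9 and the synchronicity, all at the transition state. Finally we ask where the step ends, and there the reaction energy in electronic energy between the minima at the two ends of the path at ωB97M-V/def2-TZVP//B3LYP-D3(BJ)/def2-SVP in the gas phase for the hydroxy member, 2.1 kcal/mol, is lower than that for the methyl member, 13.0 kcal/mol.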